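`Cl[C:9][CH2:4]C1CC1`

This is a small molecule, and I can read it quickly. C9 carries a chlorine and has just one other neighbour, C4. C4 carries two hydrogens, one of them H4, and a cyclopropyl ring, a three-membered carbon ring joined through one of its corners. The reaction is drawn as `Cl[C:9][CH2:4]C1CC1>>Cl/[CH:9]=[CH:4]/C1CC1`. On the right, the former H4 sits on C9, the chlorine stays on C9, and the ring is intact. So H4-C4 breaks, H4-C9 forms, and C4-C9 rises to a double bond. The step drawn here, read from left to right, is a 1,2-shift of hydrogen in a singlet carbene.

What I want from a calculation is one number for how hard this step is, and that raises some plain questions. Which barrier is meant? From which point on the energy profile is it counted? How far does the number move when the same structures are scored at another level?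

Energies are given in electronic energy at ωB97M-V/def2-TZVP//B3LYP-D3(BJ)/def2-SVP in the gas phase and a barrier is counted from the reactant at its lowest located minimum, unless something else is named. On that footing the calculation has a barrier of 7.2 kcal/mol in electronic energy above the reactant at its lowest located minimum at ωB97M-V/def2-TZVP//B3LYP-D3(BJ)/def2-SVP in the gas phase. The same saddle point can also be counted from the minimum at the reactant end of the path, a starting point of its own, and from there the calculation has a barrier of 7.5 kcal/mol in electronic energy above the minimum at the reactant end of the path at ωB97M-V/def2-TZVP//B3LYP-D3(BJ)/def2-SVP in the gas phase.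

Next come the levels, with the structures left untouched. Keeping the structures of the saddle point and of the minima on both sides as B3LYP-D3(BJ)/def2-SVP gave them, the barrier in electronic energy above the reactant at its lowest located minimum in the gas phase is 8.3 kcal/mol at B3LYP-D3(BJ)/def2-SVP, 8.3 kcal/mol at B3LYP-D3(BJ)/def2-TZVP, 6.3 kcal/mol at PBE0-D3(BJ)/def2-SVP, 7.5 kcal/mol at ωB97X-D/def2-TZVP and 7.2 kcal/mol at ωB97M-V/def2-TZVP. Now I take each one in turn against the level that supplied the geometries. Set against B3LYP-D3(BJ)/def2-SVP, B3LYP-D3(BJ)/def2-TZVP//B3LYP-D3(BJ)/def2-SVP moves the barrier, counted from the reactant at its lowest located minimum, by 0.0 kcal/mol: the two values count as about the same; both barriers are in electronic energy in the gas phase. For the second comparison, set against B3LYP-D3(BJ)/def2-SVP, PBE0-D3(BJ)/def2-SVP//B3LYP-D3(BJ)/def2-SVP lowers the barrier, counted from the reactant at its lowest located minimum, by 2.0 kcal/mol; both barriers are in electronic energy in the gas phase. Third, set against B3LYP-D3(BJ)/def2-SVP, ωB97X-D/def2-TZVP//B3LYP-D3(BJ)/def2-SVP moves the barrier, counted from the reactant at its lowest located minimum, by 0.8 kcal/mol: the two values count as about the same; both barriers are in electronic energy in the gas phase.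

Where does the step lead? The path ends with a reaction energy of -58.1 kcal/mol in electronic energy between the minima at the two ends of the path at ωB97M-V/def2-TZVP//B3LYP-D3(BJ)/def2-SVP in the gas phase. Its companion figure is a reaction energy of -61.4 kcal/mol in electronic energy between the minima at the two ends of the path at B3LYP-D3(BJ)/def2-SVP in the gas phase.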